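What does each of two one-molecule reactions change in its structure as drawn, and what does the calculation find for each on the way to its saddle point?

`NC(C/[CH:5]=[CH:4]\[OH:11])[N:14]=[CH2:6]>>NC1C[CH:5]([CH:4]=[O:11])[CH2:6][NH:14]1` is the first reaction. It has six named atoms. C4 and C5 are the two carbons of a carbon-carbon double bond, and each carries one hydrogen. O11 is the hydroxyl oxygen on C4, and H11 is the hydrogen of that hydroxyl group. C4, C5, O11 and H11 make up an enol. N14 is the nitrogen of an imine, and C6 is the methylene end doubly bonded to it. Between enol and imine stand two unlabelled carbons. One is a methylene group joined to C5. The other, next to it, bears one hydrogen, a primary amino group and N14. The drawing holds ten bonds to hydrogen: two in the amino group, one on the carbon that bears it, two in the chain methylene, one on C5, one on C4, one on O11 and two on C6.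

`CC(C)C[C:10](=O)[O:2][C-:3]=[NH2+:13]>>CC(C)C[C:10](=O)[C:3](=[O:2])[NH2:13]` is the second reaction. It has four named atoms. C10 is the carbonyl carbon of an acyl group, and it bears an unlabelled doubly bonded oxygen and an isobutyl group. O2 is the singly bonded oxygen that links C10 to C3. C3 is a carbon drawn with a negative formal charge and two neighbours, O2 and N13. N13 is doubly bonded to C3, carries two hydrogens and is drawn with a positive formal charge. The drawing holds eleven bonds to hydrogen: six in the two methyl groups, one on the branching carbon, two on the methylene next to C10 and two on N13.

In the enol-imine molecule two bonds form and one breaks. C5-C6 forms and joins the enol carbon to the methylene end of the imine. N14-H11 forms and O11-H11 breaks, which puts the hydroxyl hydrogen on the nitrogen. C4-C5 drops to a single bond, C4-O11 rises to a double bond, and C6-N14 drops to a single bond. The product holds a ring of five atoms, made of N14, the carbon with the amino group, the chain methylene, C5 and C6. On C5 stands an aldehyde group, C4 with O11, that was absent at the start, and N14 is now a secondary amine nitrogen. At the saddle point the reacting atoms C5, C4, O11, H11, N14 and C6 form a ring of six atoms.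

In the acyl compound one bond forms and one breaks. C3-C10 forms and C10-O2 breaks, which moves the acyl group from the oxygen to the neighbouring carbon. C3-O2 rises to a double bond and C3-N13 drops to a single bond. In the product C10 is a ketone carbon bonded directly to C3. C3 is the carbonyl carbon of a primary amide, with O2 as its oxygen and N13 as its amino nitrogen. The two formal charges are gone. At the saddle point three of the four named atoms, C10, O2 and C3, form a ring, and N13 stands outside it.

The two reactions are alike in several ways. Each starts from an open chain, makes a new carbon-carbon bond, ends with a new carbon-oxygen double bond and turns a carbon-nitrogen double bond into a single one. They part in other ways. The first reaction ends in a ring and the second stays an open chain. Formal charges are drawn in the second reactant and in none of the other structures. Read off the drawings, in the first reaction a hydrogen is among the atoms whose bonds form or break, in the second reaction none is; both start from one molecule and end as one.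

Each barrier is counted from the minimum at the reactant end of the path; all stand at ωB97M-V/def2-TZVP on geometries from B3LYP-D3(BJ)/def2-SVP in the gas phase. Temperature 298.15 K; zero-point and thermal terms from a frequency calculation at B3LYP-D3(BJ)/def2-SVP. For the first reaction, in kcal/mol: 21.1 in electronic energy, 18.6 with zero-point energy, 17.9 as an enthalpy, 19.4 as a free energy (harmonic, 1 atm), 19.4 as a free energy (low modes after Grimme, 1 M). From electronic energy to free energy, the second reaction's barrier in kcal/mol reads 20.9 (electronic energy), 19.9 (zero-point energy added), 19.6 (enthalpy), 20.4 (free energy, harmonic, 1 atm), 20.4 (free energy, low modes after Grimme, 1 M). From 1 atm to 1 M neither free-energy barrier moves: in each reaction one species becomes one saddle point. The low modes' treatment after Grimme moves the first reaction's barrier by about 0.0 and the second's by about -0.1 kcal/mol in the last step, apart from the standard state.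

For the enol that hands H11 to the imine nitrogen, the first reaction's zero-point step, -2.5 kcal/mol, lies between the first and the last tenth of the 250 reactions from one molecule, where a hydrogen goes from oxygen to nitrogen: median -3.2, first and last tenth -4.1 and -2.3 kcal/mol. In the acyl shift from O2 to C3, the second reaction's zero-point step, -1.0 kcal/mol, lies at the last tenth of the 665 reactions from one molecule with no hydrogen among the atoms whose bonds form or break, whose changing bonds close a ring of three: median -1.8, first and last tenth -2.6 and -1.0 kcal/mol. Side by side, zero-point energy shifts the first reaction's barrier by -2.5 and the second reaction's by -1.0 kcal/mol; 1.5 kcal/mol lies between the two steps, and the lower one is the first reaction's. With O11-H11 among the bonds that break, the first reaction has ten modes above 2,500 cm-1 in the reactant and nine at the saddle point; the second has eleven and eleven; in both the first count equals the number of bonds to hydrogen atoms. Split by kind of motion, of the two zero-point steps the modes above 2,500 cm-1 give -4.7 in the first reaction and 0.0 kcal/mol in the second, 4.7 kcal/mol apart, the lower in the first reaction; all other modes together give +2.2 in the first and -1.0 kcal/mol in the second. Across the two drawings, the zero-point step is the lower where a hydrogen is among the atoms whose bonds form or break, as in 79 of 100 pairs of this kind. The modes above 2,500 cm-1 are the stretches of the bonds to hydrogen; in the first reaction the hydrogen whose bond breaks has no such stretch at the saddle point, and that stretch's zero-point energy comes off the barrier. Finally, for the ring closure and the acyl shift, in electronic energy and in free energy (low modes after Grimme, 1 M) alike the two barriers lie within 1.0 kcal/mol of each other.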